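`[H]/[N:7]=[C:3](/NN)O[CH2:5][CH2:4][CH3:9]`

Let us take this one apart slowly, class. Start with the bookkeeping: C5-C3 forms and N7-H9 forms, while C5-C4 breaks and C9-H9 breaks. The starting molecule is `[H]/[N:7]=[C:3](/NN)O[CH2:5][CH2:4][CH3:9]`. Read the chain with me. C3 carries the imine nitrogen N7, a hydrazine group and an oxygen; that oxygen is joined to C5, C5 to C4, and C4 to the methyl carbon C9, which holds H9. What comes out? The products are `NN[C:3]1([NH2:7])O[CH2:5]1` and `[CH2:9]=[CH2:4]`. In the first of them C3, the oxygen and C5 make a ring of three atoms, and N7 has become an amino nitrogen. The second is ethene, built from C4 and C9.

Now trace the reacting atoms round: C3, N7, H9, C9, C4, C5, and back to C3. At the transition state the reacting atoms form a ring of six atoms. In the drawn structures C4-C9 rises to a double bond and C3-N7 drops to a single bond.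

What do you want to know about such a step? Three things. Where on the path does the transition state lie? Do the changing bonds move as one, or one after the other? And how high is the barrier?

Two conventions, so that you can read what comes next. On the electronic side, the charges are IAO charges and the bond orders are of Wiberg's kind, in the IAO basis. On the energy side, energies are given in electronic energy at B3LYP-D3(BJ)/def2-SVP in the gas phase, unless something else is named, and a barrier is counted from the minimum at the reactant end of the path.

Walk along the path from the reactant end. At the first stop, look at the distance between C5 and C3, at the gap from N7 to H9, and at what holds C5 to the departing two-carbon unit. 23% into the stretch of the path in which the bonds change, the electronic energy at B3LYP-D3(BJ)/def2-SVP in the gas phase stands at 60.7 kcal/mol above the minimum at the reactant end of the path; C5-C3 is 2.11 Å long (bond order 0.06), N7-H9 is 1.71 Å long (0.09), C5-C4 is 1.99 Å long (0.89), C9-H9 is 1.10 Å long (0.84).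

Where do you look next? Keep your eye on H9, between its carbon and its nitrogen, and on C5, between the carbon it leaves and the carbon it joins. The place to do that is the top of the profile, and the transition state lies at 54% of the stretch of the path in which the bonds change. 54% into the stretch of the path in which the bonds change, the electronic energy at B3LYP-D3(BJ)/def2-SVP in the gas phase stands at 93.0 kcal/mol above the minimum at the reactant end of the path; C5-C3 is 1.96 Å long (bond order 0.31), N7-H9 is 1.15 Å long (0.63), C5-C4 is 2.18 Å long (0.45), C9-H9 is 1.61 Å long (0.26).

So how is this saddle point placed? The answer from the bond changes is that judged by how far the bond changes have come, the transition state is central.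

Then the question of sequence. Compare the ring closure with the hydrogen transfer: along the path C5-C3 lags behind N7-H9, and along the path C5-C3 lags behind C9-H9. Is there a pause anywhere along the way? In the calculation, the path runs in one stage.

That leaves the height. The path itself has a 93.0 kcal/mol barrier in electronic energy above the minimum at the reactant end of the path at B3LYP-D3(BJ)/def2-SVP in the gas phase. A second energy evaluation on the same geometries yields a 97.1 kcal/mol barrier in electronic energy above the minimum at the reactant end of the path at ωB97M-V/def2-TZVP//B3LYP-D3(BJ)/def2-SVP in the gas phase.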